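Given `C(=O)(/C=C/c1cc(C)on1)/[CH:4]=[CH:7]/C=C/c1noc(c1)C.[CH:8]1[CH:1]=[CH:9]C[CH:5]=1.c1c(Nc2c(Nc3ccccc3)c(c2=O)=O)cccc1>>c1c(onc1/C=C/[C@H:7]1[C@@H:9]2[CH:1]=[CH:8][C@H:5]([C@@H:4]1C(/C=C/c1cc(C)on1)=O)C2)C.c1(=O)c(=O)c(Nc2ccccc2)c1Nc1ccccc1`, the forecaster pictured the cyclopentadiene adding across the double bond between C4 and C7 of the substrate. In kind, the step is a Diels-Alder reaction of an unsaturated carbonyl compound with a squaramide beside it. The forecaster reasoned that the diphenylsquaramide would stay unchanged and would grip the ketone oxygen through its two nitrogen-hydrogen groups. That grip should make the alkene more polarised. The forecaster reasoned that the carbonyl next to C4 would make C7 the electrophilic end of the alkene. Electron flow from the diene should begin at C7, and C7-C9 should be the bond further formed. C4-C5 should be the longer bond because negative charge would gather at C4 and spread into the carbonyl. The vinyl-isoxazole substituent on C7 should cost some conjugation, but the forecaster judged that it would not reverse this. The forecaster reasoned that the cyclopentadiene would be a reactive partner with a modest barrier. The forecaster assumed that the reactants would be bound to one another, and that the binding lost on reaching the transition state would add to the barrier. Substitution at C7 and the lost conjugation should add to it as well, while the grip of the diphenylsquaramide should reduce it. The forecaster judged these effects against one another and named one figure for the barrier.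

For the energies that come next, counting starts at the reactant-side minimum, in gas-phase electronic energy; in that minimum the molecules form a single complex. A neural network potential named OrbMol v2 produced both geometries and energies. The potential was trained to match ωB97M-V/def2-TZVPD. A small network trained on similar steps at the potential's target DFT level corrected geometries and energies alike. For this step the computation yields a barrier of 16.4 kcal/mol. The blind guess of 14.0 kcal/mol for the barrier turned out 2.4 kcal/mol too low. The step as a whole has an energy change of -17.9 kcal/mol, between the path's two minima, with the products still together as one complex. The start is one located arrangement of the partners, in one conformer, which need not be the lowest.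

Now the bonds. Read off the drawing, C7-C9 and C4-C5 form, C7-C4, C9-C1 and C8-C5 each drop to a single bond, and C1-C8 rises to a double bond. Before any figures on them, the Wiberg bond orders were computed with GFN2-xTB. The saddle point shows C7-C9 with a bond order of 0.43 at the saddle and C4-C5 with a bond order of 0.19. Of the other bonds, the same structure has C7-C4 with a bond order of 1.35 and C9-C1 with a bond order of 1.38. Next to them stand C1-C8 with a bond order of 1.39 and C8-C5 with a bond order of 1.52. The optimised product has C7-C9 at 1.57 Å in the path's last minimum and C4-C5 measuring 1.57 Å at the path's product end. Back at the saddle point comes C7-C9 measuring 2.00 Å at the transition state. The guess of 2.05 Å for C7-C9 lay 0.05 Å too long. For the other new bond there stands C4-C5 measuring 2.48 Å in the transition structure. The forecast of 2.60 Å for C4-C5 lay 0.12 Å too long. The drawing leaves out a hydrogen bond from a hydrogen on nitrogen of the diphenylsquaramide to a carbonyl oxygen (two bonds from C4), present at all three points. Not drawn is a hydrogen bond at all three points, from another hydrogen on nitrogen of the diphenylsquaramide to a carbonyl oxygen (two bonds from C4). The carbonyl group on the alkene lies under the diene (endo), and the other approach is not told here.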